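`C/[N:3]=[N+:1](\C)[N-:2]C(=O)C(F)(F)F.Br[C:4]#[CH:6]>>C[N:3]1[N:1](C)[N:2](C(=O)C(F)(F)F)[C:4](Br)=[CH:6]1`

`C/[N:3]=[N+:1](\C)[N-:2]c1ccccc1.Br[C:4]#[CH:6]>>C[N:3]1[N:1](C)[N:2](c2ccccc2)[C:4](Br)=[CH:6]1`

The two reactions drawn here belong to one class: read from left to right, each is a 1,3-dipolar cycloaddition of an azimine to an alkyne.

The single change between the two structures is the group on N2, an atom of the azimine that gains a bond: the trifluoroacetyl member carries a trifluoroacetyl group there, attached through its carbonyl carbon, and the phenyl member carries a phenyl ring, attached through a ring carbon. Every other atom is common to the two reactions. The azimine is a chain of three nitrogen atoms, N3, N1 and N2. N3 bears a methyl group and is drawn with a double bond to N1; N1 bears another methyl group and the formal positive charge; N2 bears the formal negative charge. The partner in both members is bromoacetylene, with the bromine on C4, the hydrogen on C6 and a triple bond between these two carbons. In each reaction two bonds form, N3-C6 and N2-C4, and no bond breaks. N3-N1 drops to a single bond, and C6-C4 drops to a double bond. Each product is a ring of five atoms, N3, N1, N2, C4 and C6, with methyl groups on N3 and N1, and it carries no formal charges.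

Both members' barriers are counted from the separated molecules; all barriers here are electronic energies in the gas phase; two barriers that lie 1.0 kcal/mol or less apart count as too close to call; no structure is optimised anew for either level: the geometries are those of B3LYP-D3(BJ)/def2-SVP.

At B3LYP-D3(BJ)/def2-SVP, the trifluoroacetyl member has a barrier of 7.8 kcal/mol and the phenyl member one of 11.0 kcal/mol: the two lie 3.2 kcal/mol apart, and the trifluoroacetyl member has the lower barrier.

At ωB97M-V/def2-TZVP the barrier is 13.6 kcal/mol for the trifluoroacetyl member and 15.1 kcal/mol for the phenyl member: the trifluoroacetyl member has the lower barrier, by 1.5 kcal/mol.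

Between B3LYP-D3(BJ)/def2-SVP and ωB97M-V/def2-TZVP the two barriers move by +5.8 kcal/mol (the trifluoroacetyl member) and +4.1 kcal/mol (the phenyl member); the phenyl member's barrier less the trifluoroacetyl member's makes a gap of +3.2 kcal/mol before the change and of +1.5 kcal/mol after, a move of 1.7 kcal/mol.

Among 354 counted pairs that 297 reactions of the class form, barriers move by 6.0 kcal/mol in the median, gaps by 0.5 kcal/mol, each taken without its sign; in eight of ten pairs the gap moves by 1.6 kcal/mol at most; of the 213 pairs with a called gap at B3LYP-D3(BJ)/def2-SVP the order is the same at ωB97M-V/def2-TZVP for 187, the other way round for 1 and too close to call for 25; the class's count takes in this pair too.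

Where a further pair of the class comes in, what the gap is at B3LYP-D3(BJ)/def2-SVP serves as the estimate at ωB97M-V/def2-TZVP, and eight of ten stay within 1.6 kcal/mol of that; the barriers themselves move at least twice as far: 6.0 kcal/mol in the median against 0.5 kcal/mol; these numbers are on the change of level alone, not on how true either level is.

The gap of this pair moves by 1.7 kcal/mol, which lies beyond the 1.6 kcal/mol that covers eight cases of ten; the trifluoroacetyl member has the lower barrier at B3LYP-D3(BJ)/def2-SVP and at ωB97M-V/def2-TZVP alike: the order holds.

How often such an estimate holds was counted on some computed cases of the class; for further cases it may hold less often.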